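`O=C(C(F)(F)F)[C:6]#[N+:9][S-:7].O=S(=O)(c1ccc(Cl)cc1)[C:4]#[N:2]`

Which bonds have to be made and broken among C6, N9, S7, C4 and N2? You read that off the drawn step: `O=C(C(F)(F)F)[C:6]#[N+:9][S-:7].O=S(=O)(c1ccc(Cl)cc1)[C:4]#[N:2]>>O=C(C(F)(F)F)[c:6]1[n:9][s:7][c:4](S(=O)(=O)c2ccc(Cl)cc2)[n:2]1`. As drawn, from left to right, this step is a 1,3-dipolar cycloaddition of a nitrile sulfide to a cyano group.

What do you have on the left? The first molecule is `O=C([C:6]#[N+:9][S-:7])C(F)(F)F`, the nitrile sulfide, a chain of three atoms: C6 is triple-bonded to N9, N9 carries a formal plus charge and S7, at the end, a formal minus charge. What sits on C6? A carbonyl carbon, which in turn bears a trifluoromethyl group. The second molecule is `[N:2]#[C:4]S(=O)(=O)c1ccc(Cl)cc1`, and its cyano group is the triple bond between C4 and N2. C4 is attached to the sulfur of a sulfonyl group, and that sulfur carries a para-chlorophenyl ring. On the right you find one molecule, `O=C([c:6]1[n:9][s:7][c:4](S(=O)(=O)c2ccc(Cl)cc2)[n:2]1)C(F)(F)F`. Look at its ring: five atoms, running C6, N9, S7, C4, N2 and back to C6. Which bonds are new? Two bonds form: C6-N2 joins the carbon end of the nitrile sulfide to the nitrogen of the cyano group, and S7-C4 joins the sulfur end to the cyano carbon. Which bonds are gone? As drawn, none breaks outright. C6-N9 and N2-C4 were triple bonds on the left, and on the right you meet each of them as a ring bond. The formal charges on N9 and S7 have no counterpart in the product as drawn.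

In this class two molecules become one; geometries, harmonic frequencies and energies are all computed at B3LYP-D3(BJ)/def2-SVP in the gas phase; a reaction energy here is the product side's energy less the reactant side's, taken between the separate, relaxed molecules of the two sides. This step's reaction energy: -61.2 kcal/mol in electronic energy, -57.9 kcal/mol with zero-point energy; the correction is +3.3 kcal/mol. The correction is a change in zero-point energy, the energy that every vibration keeps even at absolute zero: one molecule made from two has more vibrations than the two had together. Taking every class together, over 22,029 computed steps in which two molecules become one, none larger than 28 non-hydrogen atoms, +4.5 kcal/mol is the median correction, and from +3.4 kcal/mol to +5.6 kcal/mol lie four in five; for a similar step of a class not counted here: add 4.5 kcal/mol to its electronic reaction energy; margin 1.1 kcal/mol. That margin comes from the classes counted, most of them cycloadditions, and holds less often outside them. For the 61 steps counted in this class alone the correction has a median of +3.7 kcal/mol and spans +3.4 kcal/mol to +4.9 kcal/mol in four cases of five; the step told here stands under that range. The class's rule gives a further step's reaction energy with zero-point energy as its electronic reaction energy plus 3.7 kcal/mol, give or take 1.2 kcal/mol, that range's farthest reach from its median; neither margin says how accurate a reaction energy is at this level: each measures the spread of the correction. On this step, by the count of molecules alone, -61.2 kcal/mol plus 4.5 kcal/mol gives -56.7 kcal/mol, 1.2 kcal/mol from the computed -57.9 kcal/mol: outside the count's margin of 1.1 kcal/mol. By the class's median, -61.2 kcal/mol plus 3.7 kcal/mol, the estimate for this step is -57.5 kcal/mol: a gap of 0.4 kcal/mol to the computed -57.9 kcal/mol, inside the class's margin of 1.2 kcal/mol; on this step the class's rule is the closer of the two; since the class's margin is the longer side of the class's range, a step beyond the end nearer the median can still lie inside that margin.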